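One bond has to be made in `C[C:7]#[N+:2][CH-:3]/[C:6](C)=[N:5]/C(F)F>>C[c:7]1[n:2][cH:3][c:6](C)[n:5]1C(F)F`: C7-N5 forms, and the drawing marks no bond as broken outright. Around that new bond the rest of the skeleton is redrawn. C6-N5, a double bond in the reactant, drops to a single bond in the product, and C3-C6, drawn single in the reactant, gains double-bond character. C7-N2 is drawn triple on the left and stands in the ring on the right. The formal charges on N2 and C3 are gone from the drawing of the product. That product has a five-membered ring, with two methyl groups on carbon and a difluoromethyl group on nitrogen.

The step drawn here, read from left to right, is a ring closure of a C-imidoyl nitrile ylide to an imidazole.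

How high is the saddle point between these two structures? Once a height is named, how does it depend on the kind of energy counted? And where does the step lead? The height needs a convention before it can be given.

Unless something else is named, an energy here is an electronic energy at ωB97M-V/def2-TZVP on geometries from B3LYP-D3(BJ)/def2-SVP in the gas phase, and a barrier is counted from the reactant at its lowest located minimum. The step has to pass a 1.3 kcal/mol barrier in electronic energy above the reactant at its lowest located minimum at ωB97M-V/def2-TZVP//B3LYP-D3(BJ)/def2-SVP in the gas phase. All the barriers that come next belong to this one saddle point and this one reactant minimum, and the way of counting energy is what changes.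

What does zero-point energy do to that figure? The step now stands at a 1.2 kcal/mol barrier in electronic energy with zero-point energy above the reactant at its lowest located minimum at ωB97M-V/def2-TZVP//B3LYP-D3(BJ)/def2-SVP in the gas phase.

And enthalpy, the next kind of energy? The calculation arrives at a 0.7 kcal/mol barrier in enthalpy above the reactant at its lowest located minimum at ωB97M-V/def2-TZVP//B3LYP-D3(BJ)/def2-SVP in the gas phase.

What of free energy, with every vibration treated alike? The step carries a 2.3 kcal/mol barrier in free energy (harmonic, 1 atm) above the reactant at its lowest located minimum at ωB97M-V/def2-TZVP//B3LYP-D3(BJ)/def2-SVP in the gas phase.

How do the soft vibrations enter? The treatment of low modes after Grimme gives each vibration an entropy between that of a harmonic oscillator and that of a free rotor, closer to the rotor the softer the vibration, while zero-point energy and enthalpy stay harmonic. With that treatment the step carries a 1.9 kcal/mol barrier in free energy (low modes after Grimme, 1 atm) above the reactant at its lowest located minimum at ωB97M-V/def2-TZVP//B3LYP-D3(BJ)/def2-SVP in the gas phase.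

What does the standard state do to these two free energies? The harmonic count at the other standard state comes to a 2.3 kcal/mol barrier in free energy (harmonic, 1 M) above the reactant at its lowest located minimum at ωB97M-V/def2-TZVP//B3LYP-D3(BJ)/def2-SVP in the gas phase. The count with Grimme's treatment comes to a 1.9 kcal/mol barrier in free energy (low modes after Grimme, 1 M) above the reactant at its lowest located minimum at ωB97M-V/def2-TZVP//B3LYP-D3(BJ)/def2-SVP in the gas phase.

Where does the step lead? Two levels of theory speak to the last question.

The step has a reaction energy of -55.8 kcal/mol in electronic energy between the minima at the two ends of the path at B3LYP-D3(BJ)/def2-SVP in the gas phase.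

The step also has a reaction energy of -61.6 kcal/mol in electronic energy between the minima at the two ends of the path at ωB97M-V/def2-TZVP//B3LYP-D3(BJ)/def2-SVP in the gas phase.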